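How far along its path does the saddle point of `COC(=O)C[N+:9](=[CH2:2])[O-:5].FC(F)(F)[C:6]#[C:1]C(F)(F)F>>COC(=O)C[N:9]1[CH2:2][C:6](C(F)(F)F)=[C:1](C(F)(F)F)[O:5]1` lie, and where does that place this step among the others of its class?

The answer starts with the groups that the drawing puts on and next to the reacting atoms. In the molecule on the left, C2 is a methylene end with two hydrogens and nothing else on it, and it is double-bonded to N9. N9 holds a formal positive charge and is also bonded to O5, which holds a formal negative charge. The third substituent on N9 is a methylene linker that carries a methyl ester group, which places the ester one carbon away from N9. In the molecule on the right, C6 and C1 are joined by a triple bond, and each of these two carbons carries one trifluoromethyl group and no hydrogen. The two ends of this molecule are alike as drawn, and only the labels tell them apart.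

As drawn, from left to right, this step is a 1,3-dipolar cycloaddition of a nitrone to an alkyne.

Two bonds form in this step. C2-C6 joins the methylene carbon to one alkyne carbon, and O5-C1 joins the oxygen to the other alkyne carbon. In the same step C2-N9 drops to a single bond, and C6-C1 drops from a triple to a double bond. The product carries no formal charges: N9 now has three single bonds, to C2, to O5 and to the linker carbon.

The product contains a ring of five atoms, which runs N9, C2, C6, C1, O5 and back to N9. Within that ring C2 is a methylene group between N9 and C6, and the double bond lies between C6 and C1. Each of these two alkene carbons keeps its trifluoromethyl group. The linker and the methyl ester group stay on N9, outside the ring, and the drawing shows no change in them.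

At the saddle point the reacting atoms form a ring of five atoms: C2, C6, C1, O5 and N9.

How far a bond has come means the share that it has made of its change in Wiberg bond order between the path's two ends; energies are electronic, at B3LYP-D3(BJ)/def2-SVP, in the gas phase, counted from the complex of the two partners. The barrier comes to 6.9 kcal/mol, the reaction energy to -52.4 kcal/mol. At the saddle point C2-C6 measures 2.25 Å (bond order 0.29) and O5-C1 measures 2.10 Å (bond order 0.29). At the saddle point the two forming bonds have come 27% of their way on the mean; its class, 258 steps computed alike, has a median of 31%, with eight of ten from 28% to 33%: this step lies at the lower edge of that span, within a point of its end. Cut in two at their median reaction energy, -43.2 kcal/mol, these steps part so: the more downhill half has its saddle points at a median of 29%, the other half at 32%: in this class the bonds have come less far at the saddle points of the more downhill steps; this step is of the more downhill half. Three classes, computed alike and ordered by their median reaction energies, each with that median and, behind it, the median of how far the bonds have come at its saddle points: this step's class, 258 steps: -43.2 kcal/mol, 31%; a 1,3-dipolar cycloaddition of a diazo compound to a nitrile, 61 steps: -9.4 kcal/mol, 33%; an addition of a carboxylic acid to a carbodiimide over a ring of six, giving the O-acylisourea, 47 steps: -5.9 kcal/mol, 48%. On a next step of this step's class allow for 3 points to either side of the class's median: eight of ten or more of its steps lie within that; less far the more downhill that next step is.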